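Looking at the drawn reaction `CC1(C)c2ccc([N+](=O)[O-])cc2[C@@H](N2CCCC2=O)[C@@H]1[OH:8].CC(C)[C:4](=O)[n+:3]1ccc(N2CCCC2)cc1.CC(=O)[O-:1]>>CC(C)[C:4](=O)[O:8][C@H]1[C@H](N2CCCC2=O)c2cc([N+](=O)[O-])ccc2C1(C)C.CC(=O)[OH:1].c1c[n:3]ccc1N1CCCC1`, how high is the barrier, and what do the changing bonds look like at the saddle point?

Let us read the drawing patiently, one partner at a time. The substrate has a five-membered ring fused to a benzene ring that bears a nitro group. O8 sits on a ring carbon and carries H8. One neighbour of that carbon bears two methyl groups, and the other bears the nitrogen of a ring amide. In the isobutyryl pyrrolidinopyridinium, the carbonyl carbon C4 is bonded to the ring nitrogen N3, which carries the formal positive charge. The acetate carries the formal negative charge, and O1 is the oxygen that reacts. Across the drawing, O8-C4 forms and C4-N3 breaks. H8-O1 forms and O8-H8 breaks.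

What happens here is an acyl transfer from an acyl pyridinium ion to an alcohol, with a carboxylate taking the proton.

Before any number, let us hear someone who reasoned from the drawing. The forecaster had the structures, the bonds that change, the method and the questions, but no number. The forecaster pictured a tightly bound ion pair in the gas phase, and it reasoned that the transition state must give up part of that attraction. The forecaster reasoned that pulling the proton should make O8 strongly nucleophilic. It expected the pyridinium carbonyl to be very electrophilic, and it thought the pyrrolidino group would temper this somewhat. The forecaster expected the groups around C4 and O8 to add some cost. The forecaster judged the barrier by weighing these costs against that reactivity.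

The forecaster reasoned that the pyridine should be an excellent leaving group once the alkoxide forms, so C4-N3 should be clearly stretched at the transition state. The forecaster also reasoned that attack should need substantial deprotonation, so H8 should sit closer to O1 than to O8.

Now the calculation.

Coordinates and energies were computed with the neural network potential OrbMol v2. The potential imitates ωB97M-V with def2-TZVPD. A small network trained on like steps at the potential's target DFT level corrected each electronic energy.

The measure is gas-phase electronic energy, from the minimum at the start of the path; at the reactant end the molecules form a single complex.

The calculation arrives at a barrier that comes to 6.9 kcal/mol. A single conformer and arrangement of the partners was followed, and a lower one is not ruled out.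

The blind guess of 12.0 kcal/mol for the barrier lies 5.1 kcal/mol over the calculated value.

Across the whole step, the computation shows a reaction energy of -11.5 kcal/mol between the minima at either end, with the products still together as one complex.

Take the carbon-nitrogen bond next. The reactant shows C4-N3 of length 1.47 Å at the reactant end, and the saddle point shows C4-N3 measuring 1.52 Å in the transition state.

The forecast of 1.70 Å for C4-N3 is 0.18 Å longer than the calculated value.

GFN2-xTB gave the bond orders, of Wiberg's kind.

The transition state has a C4-N3 bond order of 0.84 at the saddle point, beside an O8-C4 bond order of 0.28.

For the carbon-oxygen bond at C4, the transition state shows O8-C4 at 2.02 Å at the transition state, and the product shows O8-C4 at 1.38 Å at the path's product end.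

The proton comes next. The reactant has O8-H8 of length 1.01 Å at the start of the path, and the transition state has O8-H8 measuring 1.29 Å at the saddle point.

At that same saddle point, the two bonds to H8 carry an O8-H8 bond order of 0.31 and an H8-O1 bond order of 0.51.

On the acetate side, the product has H8-O1 measuring 0.98 Å at the end of the path, and the transition state has H8-O1 measuring 1.15 Å at the saddle.

The forecast of 1.12 Å for H8-O1 is 0.03 Å shorter than the calculated value. Zero-point energy is missing from the electronic energies, while a hydrogen moves in this step. At the end of this path the pyridine has left the carbon; a shallow tetrahedral adduct on the way is not ruled out at the reference level.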